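In `Clc1cccc(-c2cc[n:4]cc2)c1`, the reacting atom is the ring nitrogen N4, flanked by two ring carbons that each carry a hydrogen, with an aryl group on the ring carbon para to it. The other reactant, `[CH2:9]1[O:8][O:2]1`, is a three-membered ring of one carbon and two oxygens. The whole step reads `Clc1cccc(-c2cc[n:4]cc2)c1.[CH2:9]1[O:8][O:2]1>>Clc1cccc(-c2cc[n+:4]([O-:8])cc2)c1.[CH2:9]=[O:2]`. The step drawn here, read from left to right, is an oxidation of a pyridine at nitrogen to its N-oxide by a dioxirane. The aryl group is a benzene ring joined through one of its carbons to the pyridine, with a chlorine atom meta to that link. On the reactant side, N4 is neutral and bonded to its two ring carbons alone. In the dioxirane, C9 is a methylene carbon bonded to both O8 and O2, and these two oxygens are also bonded to each other. The product side holds two molecules. One of them, `Clc1cccc(-c2cc[n+:4]([O-:8])cc2)c1`, is the pyridine with O8 on its nitrogen, and it carries a formal positive charge on N4 and a formal negative charge on O8. The other, `[CH2:9]=[O:2]`, is formaldehyde, built from C9 with its two hydrogens and from O2. The new bond is N4-O8. O8-O2 breaks, O8-C9 breaks, and O8 passes from the three-membered ring to N4. O2-C9 rises to a double bond. The geometries come from B3LYP-D3(BJ)/def2-SVP and stay the same at both levels; by reaction energy is meant the difference between the separate, relaxed molecules of the two sides; the energies are electronic, in the gas phase. At B3LYP-D3(BJ)/def2-SVP this step's reaction energy is -34.8 kcal/mol; at ωB97M-V/def2-TZVP it is -27.1 kcal/mol; the shift is +7.7 kcal/mol. Over 36 counted steps of this class, the shift has its median at +6.8 kcal/mol; +6.2 kcal/mol to +7.7 kcal/mol holds eight of ten; this step is not among those counted; it lies at the upper end of that span. As to a further step of the class, its reaction energy at B3LYP-D3(BJ)/def2-SVP plus 6.8 kcal/mol stands for the one at ωB97M-V/def2-TZVP, usually to within 0.9 kcal/mol, as far as that span reaches from the median; that margin is on the change of level alone. This step by the rule: -34.8 kcal/mol plus 6.8 kcal/mol comes to -28.0 kcal/mol; at ωB97M-V/def2-TZVP the calculation gives -27.1 kcal/mol, 0.9 kcal/mol away, inside the margin; without the median shift the two values lie 7.7 kcal/mol apart.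

How often such an estimate holds was counted on some computed cases of the class; for further cases it may hold less often.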